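Read from the left side of `C[Se@@:8](=[O:2])[C:3](C)(C)[CH:6](CC#N)CC#N>>C[Se:8][OH:2].C[C:3](C)=[C:6](CC#N)CC#N`, Se8 carries a methyl group and the oxygen O2 and is joined to C3. That carbon bears two methyl groups. Its neighbour C6 bears H6 and two methylene groups, each of which ends in a cyano group. Between O2 and H6 the chain of bonds runs through Se8, C3 and C6. On the right side, the former H6 stands on O2 in the selenium-bearing product, and C3 and C6 share a double bond in the alkene, which keeps the two methyl groups and the two cyano-ended arms. As drawn, H6-O2 forms, H6-C6 breaks and C3-Se8 breaks. Se8-O2 drops to a single bond, and C6-C3 rises to a double bond. As drawn, from left to right, this step is a selenoxide syn elimination.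

The saddle point of this step and the minima on both sides were optimised at B3LYP-D3(BJ)/def2-SVP in gas phase, and at the saddle point the reacting atoms Se8, O2, H6, C6 and C3 form a ring of five atoms. Every other level discussed here is a single point on those geometries. How high is the barrier at the geometry's own level? How far does that number differ at each of the other levels? And what separates the two sides of the reaction at each of them? The structures leave these questions open. Unless something else is named, barriers are counted from the reactant at its lowest located minimum and given in electronic energy, in the gas phase, at B3LYP-D3(BJ)/def2-SVP.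

The shifts come ahead of the barriers themselves, taken one name of a level after another. To begin with, with B3LYP-D3(BJ)/def2-SVP as the reference, B3LYP/6-31G(d)//B3LYP-D3(BJ)/def2-SVP gives a barrier, counted from the reactant at its lowest located minimum, that is 2.4 kcal/mol higher, in electronic energy in the gas phase. Staying with that name and turning to another basis set, with B3LYP-D3(BJ)/def2-SVP as the reference, B3LYP-D3(BJ)/def2-TZVP//B3LYP-D3(BJ)/def2-SVP gives a barrier, counted from the reactant at its lowest located minimum, that is 3.3 kcal/mol higher, in electronic energy in the gas phase. Moving on to another name, with B3LYP-D3(BJ)/def2-SVP as the reference, M06-2X/6-31G(d)//B3LYP-D3(BJ)/def2-SVP gives a barrier, counted from the reactant at its lowest located minimum, that is 7.4 kcal/mol higher, in electronic energy in the gas phase. Next in the series, with B3LYP-D3(BJ)/def2-SVP as the reference, ωB97M-V/def2-TZVP//B3LYP-D3(BJ)/def2-SVP gives a barrier, counted from the reactant at its lowest located minimum, that is 9.2 kcal/mol higher, in electronic energy in the gas phase. To close the series of five, with B3LYP-D3(BJ)/def2-SVP as the reference, ωB97X-D/def2-SVP//B3LYP-D3(BJ)/def2-SVP gives a barrier, counted from the reactant at its lowest located minimum, that is 5.3 kcal/mol higher, in electronic energy in the gas phase.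

The heights themselves come in the same order of levels, headed by the geometry's own level. In the calculation, on the geometries optimised at B3LYP-D3(BJ)/def2-SVP, the saddle point's and those of the minima on both sides, the barrier in electronic energy above the reactant at its lowest located minimum in the gas phase comes to 12.5 kcal/mol at B3LYP-D3(BJ)/def2-SVP, 14.9 kcal/mol at B3LYP/6-31G(d), 15.8 kcal/mol at B3LYP-D3(BJ)/def2-TZVP, 19.9 kcal/mol at M06-2X/6-31G(d), 21.7 kcal/mol at ωB97M-V/def2-TZVP and 17.8 kcal/mol at ωB97X-D/def2-SVP.

Now the two sides of the reaction, taken as separate molecules, in that same order. At the head stands a reaction energy of 0.0 kcal/mol in electronic energy between the separate, relaxed molecules of the two sides at B3LYP-D3(BJ)/def2-SVP in the gas phase. Second comes a reaction energy of -9.6 kcal/mol in electronic energy between the separate, relaxed molecules of the two sides at B3LYP/6-31G(d)//B3LYP-D3(BJ)/def2-SVP in the gas phase. The next entry is a reaction energy of -1.2 kcal/mol in electronic energy between the separate, relaxed molecules of the two sides at B3LYP-D3(BJ)/def2-TZVP//B3LYP-D3(BJ)/def2-SVP in the gas phase. Then there is a reaction energy of -0.3 kcal/mol in electronic energy between the separate, relaxed molecules of the two sides at M06-2X/6-31G(d)//B3LYP-D3(BJ)/def2-SVP in the gas phase. The series continues with a reaction energy of -0.5 kcal/mol in electronic energy between the separate, relaxed molecules of the two sides at ωB97M-V/def2-TZVP//B3LYP-D3(BJ)/def2-SVP in the gas phase. It closes with a reaction energy of -0.8 kcal/mol in electronic energy between the separate, relaxed molecules of the two sides at ωB97X-D/def2-SVP//B3LYP-D3(BJ)/def2-SVP in the gas phase.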